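What sits on the atoms that react in `C[C-:1]([CH:2]=[CH2:6])[N+:5]#[C:8]C`? C1 bears a methyl group, the vinyl group made up of C2 and C6, and N5; it holds no hydrogen and carries the formal negative charge. N5 carries the formal positive charge, with a single bond to C1 and a triple bond to C8. C8 bears the second methyl group and holds no hydrogen. C2 holds one hydrogen, and C6 is a methylene end.

The product as drawn is `C[C:1]1=[CH:2][CH2:6][C:8](C)=[N:5]1`.

As drawn, from left to right, this step is a 1,5-electrocyclisation of a C-vinyl nitrile ylide.

Which atoms become bonded? Read along the reactant, C8, N5, C1, C2 and C6 make an open chain of five atoms, with C8 at one end and C6 at the other. C8-C6 is the one new bond, and it joins these two ends. None of the drawn bonds breaks.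

What becomes of the vinyl group? As drawn, C2-C6 drops to a single bond and C1-C2 rises to a double bond. C1-N5 is drawn as a single bond on both sides. The carbon-nitrogen triple bond of the reactant appears as a double bond in the product.

What is new in the product? It holds a five-membered ring of C1, C2, C6, C8 and N5, and it is drawn with neither of the two formal charges. C8 now bears its methyl group, C6 and a double bond to N5. C1 now bears its methyl group, N5 and a double bond to C2. C6 is a ring methylene between C2 and C8.

Both barriers count from the reactant at its lowest located minimum, at B3LYP-D3(BJ)/def2-SVP, with geometries and harmonic frequencies of that level, as an ideal gas at 298.15 K and 1 atm; in this class one molecule passes through the saddle point.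

Added here are the changes in zero-point energy and thermal enthalpy and the entropy term, which is minus the temperature times the change in entropy.

The barrier goes from 13.3 kcal/mol in electronic energy to 13.5 kcal/mol in free energy: by +0.2 kcal/mol.

By itself the entropy term is +1.4 kcal/mol: on one molecule's way to the saddle point, translation and nearly all rotation stay as they were.

Over 66 counted reactions of the class: a median of +0.7 kcal/mol, -0.2 kcal/mol to +1.0 kcal/mol for four in five; here it lies inside that range.

A margin of 0.9 kcal/mol around the electronic barrier plus 0.7 kcal/mol took in at least four in five of these reactions: keep it for a further reaction.

Here: 14.0 kcal/mol by the sum, 13.5 kcal/mol by the calculation: 0.5 kcal/mol apart, inside the margin.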